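The bonds to be made and broken are read from the drawing `COC(=O)[C:2]1=[C:3](c2ccccc2F)[CH2:7][N:9]=[N:5][CH2:1]1>>COC(=O)[C:2]([C:3](c1ccccc1F)=[CH2:7])=[CH2:1].[N:9]#[N:5]`: C7-N9 and C1-N5 break. As drawn, from left to right, this step is a retro-Diels-Alder loss of dinitrogen from a 3,6-dihydropyridazine to a diene. The left side holds one molecule, `COC(=O)[C:2]1=[C:3](c2ccccc2F)[CH2:7][N:9]=[N:5][CH2:1]1`, a six-membered ring of four carbons and two adjacent nitrogens. In this ring, N5 and N9 are joined to each other by a double bond and carry no substituent. N5 is bonded to the methylene carbon C1, and N9 to the methylene carbon C7. Each of these two carbons bears two hydrogens, and its remaining ring partner is an alkene carbon: C2 for C1, C3 for C7. C2 and C3 are the two alkene carbons of the ring. C2 carries a methyl ester group, attached through its carbonyl carbon. C3 carries a phenyl ring with one fluorine on the ring carbon next to the point of attachment. The right side holds two molecules. One is the open-chain diene `[CH2:1]=[C:2]([C:3](=[CH2:7])c1ccccc1F)C(=O)OC`, whose four-carbon chain runs C1, C2, C3, C7. Here C7-C3 and C2-C1 each rise to a double bond at the two ends of the chain, and C3-C2 drops to a single bond between them. The ester group and the fluorinated phenyl ring stand on the inner carbons of the chain, and the terminal carbons are methylene groups. The other molecule is dinitrogen, `[N:9]#[N:5]`, built from N5 and N9, and in it N5-N9 rises to a triple bond. All energies are electronic energies in the gas phase; both levels are run on one set of geometries, from B3LYP-D3(BJ)/def2-SVP; each reaction energy is taken between the separate, relaxed molecules of the two sides. This step's reaction energy reads -31.0 kcal/mol at B3LYP/def2-SVP and -27.1 kcal/mol at B3LYP-D3(BJ)/def2-SVP, a shift of +3.9 kcal/mol. Over 345 counted steps of this class, the median shift is +3.9 kcal/mol and eight of ten fall between +3.3 kcal/mol and +5.6 kcal/mol; among those counted, this step lies inside that span. Given a further step of the class, the class's rule gives its reaction energy at B3LYP-D3(BJ)/def2-SVP as the one at B3LYP/def2-SVP plus 3.9 kcal/mol, give or take 1.7 kcal/mol, as far as that span reaches from the median; that margin is on the change of level alone. On this step -31.0 kcal/mol plus 3.9 kcal/mol gives -27.1 kcal/mol, which is the value computed at B3LYP-D3(BJ)/def2-SVP to the tenth. B3LYP-D3(BJ)/def2-SVP puts this step's reaction energy too high: on the same geometries ωB97M-V/def2-TZVP gives -33.5 kcal/mol.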